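Look at what the two paths share before anything else. Both start from the same pair of molecules, the three-atom chain `[N-:6]=[N+:5]=[O:7]` and the ring ester `CC(=O)O[C:4]1=[CH:1]CCC1`. In the ester, an acetoxy group stands on C4, C4 is double-bonded to C1, and C1 carries one hydrogen. Both carbons of that double bond belong to a five-membered ring. The chain has O7 at one end, N6 at the other and N5 in the middle. What happens to it? Its two ends add across the double bond of the ester. On both paths, C4-C1 drops to a single bond and O7-N5 drops to a single bond. On both paths, too, the reacting atoms form a ring of five atoms at the transition state.

So where do the paths part? They part over which end of the chain goes to which carbon. On the acetoxy-bearing carbon at oxygen path, O7-C4 forms and N6-C1 forms, giving `CC(=O)O[C@:4]12CCC[C@H:1]1[N:6]=[N:5][O:7]2`. There, C4 ends up carrying two oxygens. On the acetoxy-bearing carbon at nitrogen path, O7-C1 forms and N6-C4 forms, giving `CC(=O)O[C@:4]12CCC[C@H:1]1[O:7][N:5]=[N:6]2`. There, C4 ends up carrying one oxygen and one nitrogen. Each product has a new five-membered ring made of O7, N5, N6, C1 and C4, and that ring shares C4-C1 with the old ring.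

Three questions are open. How far have the new bonds come at each transition state? How high is each barrier? And how do the charges at the two transition states compare?

Take the geometry to begin with. Charges are IAO charges and bond orders are Wiberg bond orders in the IAO basis, at B3LYP-D3(BJ)/def2-SVP. The optimised saddle point of the oxygen-at-acetoxy-carbon route shows lengths of 2.17 Å for O7-C4 and 2.00 Å for N6-C1 at the transition state of the acetoxy-bearing carbon at oxygen path. Which of these two new bonds has come further? At the transition state of the acetoxy-bearing carbon at oxygen path, N6-C1 is further along than O7-C4. Its rival has lengths of 2.09 Å for O7-C1 and 2.05 Å for N6-C4 at the transition state of the acetoxy-bearing carbon at nitrogen path. How far along do these structures stand? The transition state is early in both paths.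

Now you can turn to the energies. What follows is electronic energy at ωB97M-V/def2-TZVP on geometries from B3LYP-D3(BJ)/def2-SVP in the gas phase wherever nothing else is named, with each barrier counted from the separated molecules. How high are the two barriers? Going from the acetoxy-bearing carbon at nitrogen path to the acetoxy-bearing carbon at oxygen path lowers the barrier in electronic energy above the separated molecules at ωB97M-V/def2-TZVP//B3LYP-D3(BJ)/def2-SVP in the gas phase by 2.2 kcal/mol, from 28.0 kcal/mol to 25.8 kcal/mol. That gives you the verdict: the acetoxy-bearing carbon at oxygen path is favoured over the acetoxy-bearing carbon at nitrogen path, of the paths computed. Next to it stands a second comparison: the barrier in electronic energy above the separated molecules at B3LYP-D3(BJ)/def2-SVP in the gas phase on the acetoxy-bearing carbon at oxygen path, 20.4 kcal/mol, is lower than that on the acetoxy-bearing carbon at nitrogen path, 23.0 kcal/mol. And what about the products themselves? The reaction energy in electronic energy between the separate, relaxed molecules of the two sides at ωB97M-V/def2-TZVP//B3LYP-D3(BJ)/def2-SVP in the gas phase on the acetoxy-bearing carbon at nitrogen path, -17.8 kcal/mol, is higher than that on the acetoxy-bearing carbon at oxygen path, -21.2 kcal/mol.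

Now set the two transition states side by side, atom by atom. Start on the ring, where you find 0.24 e on C4 at the transition state of the acetoxy-bearing carbon at oxygen path and -0.15 e on C1. The counterpart carries 0.19 e on C4 at the transition state of the acetoxy-bearing carbon at nitrogen path and -0.09 e on C1. What about the nitrogen end of the chain? There, the charge on N6 at the transition state of the acetoxy-bearing carbon at oxygen path, -0.16 e, is more positive than that at the transition state of the acetoxy-bearing carbon at nitrogen path, -0.19 e. And the oxygen end? There, the charge on O7 at the transition state of the acetoxy-bearing carbon at oxygen path, -0.33 e, is more negative than that at the transition state of the acetoxy-bearing carbon at nitrogen path, -0.28 e. Does the barrier go along with the charge on O7 at the transition state?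

In this pair the lower barrier in electronic energy above the separated molecules at ωB97M-V/def2-TZVP//B3LYP-D3(BJ)/def2-SVP in the gas phase goes with the more negative charge on O7 at the transition state.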